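`O=C1CCC[C:9](Cl)=[CH:8]1.C[C:1](=[O:2])[O:3][OH:6]`

On seeing the structures, the forecaster thought of an oxygen transfer from a peracid to a ring double bond in a single event. It reasoned that O6 would be handed to C8 and C9 at once, that the peroxide bond O6-O3 would stretch meanwhile, and that H6 would migrate to O2. The forecaster judged the double bond to be a poor supplier of electrons. It reasoned that the neighbouring ring ketone should pull density out of the double bond, and that the chlorine on C9 should add an inductive pull of its own. The forecaster argued that the peracid oxygen would act as the electrophile, so that the barrier should exceed that of a plain cyclohexene. It expected the chlorine to feed some lone-pair density toward C8, so that the bond to C9 should trail the bond to C8 slightly. The forecaster pictured the peroxide bond as stretched but still intact at the saddle point. It reasoned that the carbon-oxygen bonds would be partly made and the peroxide bond weakened, so that the transition state should be central.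

The drawn structures fix the names: partner A is `O=C1[CH:8]=[C:9](Cl)CCC1`, which bears C8 and C9, and partner B is `C[C:1](=[O:2])[O:3][OH:6]`, which bears C1, O2, O3, O6 and H6. In the products O6 bridges C8 and C9 as an epoxide on the six-membered ring, and the former H6 sits on O2 of the acid that departs.

The geometry comes first. For the peroxide bond, the optimised reactant has an O6-O3 distance of 1.43 Å at the reactant end of the path, and the saddle point has an O6-O3 distance of 1.92 Å at the transition state. The forecast of 1.87 Å for O6-O3 is 0.05 Å shorter than the calculated value and counts as a hit. The two new contacts of O6 to the ring carbons are unequal, and C9-O6 at the transition state, 2.16 Å, is longer than C8-O6, 1.89 Å. On the contact to the chlorine-bearing carbon, the blind forecast of 2.10 Å for C9-O6 at the transition state is 0.06 Å shorter than the calculated value and counts as a hit. The proton is the remaining mover, and H6-O2 at the transition state, 1.51 Å, is longer than O6-H6, 1.04 Å.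

How far has each bond come? To settle the terms, bond orders are Wiberg bond orders in the IAO basis and charges are IAO charges, at B3LYP-D3(BJ)/def2-SVP. For the peroxide bond, O6-O3 stands at 55% of its change in bond order at the transition state, and for the contact to the unsubstituted carbon, C8-O6 stands at 47% of its change in bond order. At the other carbon, C9-O6 stands at 26% of its change in bond order. The two bonds of the proton are next: H6-O2 stands at 20% of its change in bond order, and O6-H6 stands at 18% of its change in bond order. Over the whole set, on average the several forming and breaking bonds stand at 33% of their change in bond order. Concerning the place of the saddle point on the path, the blind forecast that the transition state would be central does not hold: this is an early transition state.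

The flow of charge between the molecules can be stated as well: partner A has given up 0.37 e of charge at the transition state.

The energy remains. By convention, what follows is free energy (harmonic, 1 M) at ωB97M-V/def2-TZVP on geometries from B3LYP-D3(BJ)/def2-SVP in the gas phase wherever nothing else is named, with each barrier counted from the complex of the two partners. The cost of reaching the saddle-point shapes is divided unevenly, since the electronic distortion energy of partner B at B3LYP-D3(BJ)/def2-SVP in the gas phase, 34.9 kcal/mol, is larger than that of partner A, 2.9 kcal/mol. The climb from the complex comes out as a barrier in free energy (harmonic, 1 M) above the complex of the two partners at ωB97M-V/def2-TZVP//B3LYP-D3(BJ)/def2-SVP in the gas phase that comes to 34.0 kcal/mol. The blind forecast of 27.0 kcal/mol for the barrier in free energy (harmonic, 1 M) above the complex of the two partners at ωB97M-V/def2-TZVP//B3LYP-D3(BJ)/def2-SVP in the gas phase lies 7.0 kcal/mol under the calculated value.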